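`Br[C:3]#[N+:9][O-:2].C[C:7](C)=[S:4]`

Which bonds have to be made and broken, C3-S4 and O2-C7 among them, to cross this step: `Br[C:3]#[N+:9][O-:2].C[C:7](C)=[S:4]>>C[C:7]1(C)[O:2][N:9]=[C:3](Br)[S:4]1`?

The step drawn here, read from left to right, is a 1,3-dipolar cycloaddition of a nitrile oxide to a thiocarbonyl group.

C3-S4 and O2-C7 are the two new bonds on the product side. The left side holds two molecules. One is the nitrile oxide: C3 carries bromine and a triple bond to N9, and N9, with a formal positive charge, is bonded to O2, with a formal negative charge. The other is a thioketone, in which C7 carries two methyl groups and a double bond to S4. Nothing is broken outright. S4-C7 drops to a single bond, and C3-N9, triple on the left, is a double bond on the right. The right side is one molecule, a five-membered ring of C7, O2, N9, C3 and S4, with no formal charges.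

Electronic energies in the gas phase are used throughout; a reaction energy is the difference between the separate, relaxed molecules of the two sides; one set of geometries, optimised at B3LYP-D3(BJ)/def2-SVP, serves both levels. At B3LYP/def2-SVP this step's reaction energy is -39.7 kcal/mol; at B3LYP-D3(BJ)/def2-SVP it is -46.4 kcal/mol, a shift of -6.7 kcal/mol. For this class (71 counted steps), the median shift is -6.8 kcal/mol, with eight of ten between -7.9 kcal/mol and -5.3 kcal/mol; this step, one of those counted, lies inside that span. Given a further step of the class, the estimate of the reaction energy at B3LYP-D3(BJ)/def2-SVP is the value at B3LYP/def2-SVP less 6.8 kcal/mol, with a margin of 1.5 kcal/mol, as far as that span reaches from the median; it is the shift's spread that the margin measures: how near either level comes to the true value is another matter. Worked on this step, -39.7 kcal/mol less 6.8 kcal/mol makes -46.5 kcal/mol; the value computed at B3LYP-D3(BJ)/def2-SVP is -46.4 kcal/mol; 0.1 kcal/mol apart, inside the margin. With the geometries unchanged, a better level, ωB97M-V/def2-TZVP, gives this step a reaction energy of -54.4 kcal/mol.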